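`C[SiH2:5][CH2:2][C@@H:4](c1ccc(C#N)cc1)[F:9]>>C[SiH2:5][F:9].N#Cc1ccc([CH:4]=[CH2:2])cc1`

`CC(C)(C)[C@@H:4]([CH2:2][SiH2:5]C)[F:9]>>C[SiH2:5][F:9].CC(C)(C)[CH:4]=[CH2:2]`

The pair shown is made of two reactions of a single class: each time, from left to right as drawn, a four-centre beta-elimination of a 2-substituted ethylsilane.

Same core in both members: Si5 carries a methyl group and two hydrogens, the methylene C2 links Si5 to C4, and C4 carries F9 and one hydrogen. That one molecule is the whole left-hand side each time. Each right-hand side is two separate molecules: a silane with F9 on Si5, identical for both members, and an alkene built on C2 and C4, with C2 as its methylene end. New on the right-hand side: the Si5-F9 bond. Gone from the left-hand side: Si5-C2 and C4-F9. C2-C4 rises to a double bond.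

The one thing changed between members is the group on C4. In the 4-cyanophenyl member it is a benzene ring joined to C4 through one ring carbon, with the cyano group on the ring carbon opposite that junction. In the tert-butyl member it is a central carbon with three methyl groups, joined to C4. On both sides of each reaction, this group stands directly on C4, an atom whose bonds change. On the right-hand side it belongs to the alkene, in a separate molecule from Si5.

Structures are not part of the comparison: reactants and products are those optimised at B3LYP-D3(BJ)/def2-SVP for both levels; a difference of 1.0 kcal/mol or less is too close to call; above that, the lower reaction energy is the more negative or less positive one; a reaction energy is, for both members, the difference between the separate, relaxed molecules of the two sides, left-hand side subtracted from right-hand side; only the level changes; the reaction energies stay electronic and in the gas phase.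

The 4-cyanophenyl member's reaction energy at B3LYP-D3(BJ)/def2-SVP amounts to -11.8 kcal/mol, the tert-butyl member's to -7.7 kcal/mol: the 4-cyanophenyl member is lower in reaction energy by 4.1 kcal/mol.

Taken at ωB97M-V/def2-TZVP, the reaction energy is -16.6 kcal/mol in the 4-cyanophenyl member's case and -13.8 kcal/mol in the tert-butyl member's; the difference comes to 2.8 kcal/mol, and the lower value belongs to the 4-cyanophenyl member.

On paper, the tert-butyl member's reaction forwards and the 4-cyanophenyl member's backwards add up to an exchange, whose energy is the tert-butyl member's reaction energy less the 4-cyanophenyl member's.

The 4-cyanophenyl member's reaction energy shifts by -4.8 kcal/mol between B3LYP-D3(BJ)/def2-SVP and ωB97M-V/def2-TZVP; the tert-butyl member's shifts by -6.1 kcal/mol; the difference was +4.1 kcal/mol and becomes +2.8 kcal/mol: a change of 1.3 kcal/mol.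

For 188 counted pairs from 147 reactions of the class, 0.6 kcal/mol is the median size of a difference's change, 2.7 kcal/mol that of a reaction energy's shift; in eight pairs out of ten the change is 1.6 kcal/mol or less; a lower member is named at B3LYP-D3(BJ)/def2-SVP in 139 pairs; at ωB97M-V/def2-TZVP that member stays lower in 126, gives way in 1, and the call is too close in 12; this pair was itself counted for the class.

For a pair of the class that was not counted, carry the difference at B3LYP-D3(BJ)/def2-SVP over unchanged; eight times out of ten the difference at ωB97M-V/def2-TZVP lies within 1.6 kcal/mol of that; the ranking is kept in 126 of 139 ranked pairs; one reaction energy alone shifts by 2.7 kcal/mol in the median, at least double the 0.6 kcal/mol of a difference; the counts compare one setting with the other and give no verdict on either level.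

For this pair the rule is off by 1.3 kcal/mol, a miss within the 1.6 kcal/mol that covers eight pairs in ten; the 4-cyanophenyl member stays the lower member, at B3LYP-D3(BJ)/def2-SVP and at ωB97M-V/def2-TZVP.

How often such an estimate holds was counted on some computed cases of the class; for further cases it may hold less often.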